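`O=C[C@H]1[C@H](Cl)[C@@H:6]2[CH:2]=[CH:3][C@H:9]1[C:5](=O)[O:4]2>>O=[C:5]=[O:4].O=C[C@H]1[C@H](Cl)[CH:6]=[CH:2][CH:3]=[CH:9]1`

`CC[C@H]1[C@H](C=O)[C@@H:9]2[C:5](=O)[O:4][C@H:6]1[CH:2]=[CH:3]2>>O=[C:5]=[O:4].CC[C@H]1[C@H](C=O)[CH:9]=[CH:3][CH:2]=[CH:6]1`

Taken from left to right as drawn, each of the two reactions is a retro-Diels-Alder loss of carbon dioxide from the bicyclic adduct of a 2-pyrone and an alkene.

The single change between the two structures is one substituent: where the chloro member carries a chlorine atom, the ethyl member carries an ethyl group. On the left-hand side of each reaction stands one molecule, a bicycle whose bridgehead carbons C6 and C9 are joined by three bridges: the alkene carbons C2 and C3, the lactone link of C5 and O4, and two unlabelled ring carbons. The right-hand side holds two molecules: carbon dioxide, made up of C5, O4 and the carbonyl oxygen of C5, and a cyclohexadiene ring of C6, C2, C3, C9 and the two unlabelled carbons. The bonds C9-C5 and C6-O4 are gone. The right-hand side has double bonds at C2-C6, C3-C9 and O4-C5, and C2-C3, double on the left-hand side, is single there. The changed group stands on the same unlabelled ring carbon on both sides, on none of the atoms whose bonds change. That carbon is bonded to C6: on the left-hand side C6 is a bridgehead carrying O4, on the right-hand side it is an alkene carbon of the diene. C9 stands two bonds from that carbon on both sides.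

For both members the reaction energy is taken between the separate, relaxed molecules of the two sides, right-hand side less left-hand side; a difference of 1.0 kcal/mol or less is too close to call; above that, the lower reaction energy is the more negative or less positive one; structures are not part of the comparison: reactants and products are those optimised at B3LYP-D3(BJ)/def2-SVP for both levels; neither the kind of energy nor the medium changes: each number is an electronic reaction energy in the gas phase.

At B3LYP-D3(BJ)/def2-SVP the chloro member shows a reaction energy of -5.9 kcal/mol, the ethyl member one of -3.2 kcal/mol: the chloro member is lower in reaction energy by 2.7 kcal/mol.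

The reaction energies at ωB97M-V/def2-TZVP are -4.3 kcal/mol (the chloro member) and -1.7 kcal/mol (the ethyl member); the chloro member's reaction energy is the lower of the two, by 2.6 kcal/mol.

The difference, the ethyl member's reaction energy less the chloro member's, is what a formal exchange would cost or give: the ethyl member's reaction forwards together with the chloro member's backwards.

Putting ωB97M-V/def2-TZVP in place of B3LYP-D3(BJ)/def2-SVP shifts the chloro member's reaction energy by +1.6 kcal/mol and the ethyl member's by +1.5 kcal/mol; the difference between the two changes by 0.1 kcal/mol, from +2.7 kcal/mol to +2.6 kcal/mol.

For this class the count runs over 115 pairs, which draw on 117 reactions: a pair's difference changes by a median of 0.4 kcal/mol, against 1.4 kcal/mol for a reaction energy alone, both as sizes; in eight pairs out of ten the change is 0.7 kcal/mol or less; for the 53 pairs that can be ranked at B3LYP-D3(BJ)/def2-SVP, the ranking at ωB97M-V/def2-TZVP is the same in 46, reversed in none and too close to call in 7; this pair was itself counted for the class.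

For one more pair from the class, no correction is applied: the difference at B3LYP-D3(BJ)/def2-SVP is taken over at ωB97M-V/def2-TZVP, and eight times out of ten that misses by 0.7 kcal/mol or less; of the 53 ranked pairs the ranking survives in 46; for a single reaction energy the median shift is 1.4 kcal/mol: at least twice a difference's 0.4 kcal/mol; whether either level is right in itself, these counts do not say.

This pair: a change of 0.1 kcal/mol in the difference, within the 0.7 kcal/mol that covers eight pairs in ten; the chloro member stays the lower member, at B3LYP-D3(BJ)/def2-SVP and at ωB97M-V/def2-TZVP.

How often such an estimate holds was counted on some computed cases of the class; for further cases it may hold less often.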